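We begin at the reactant end of the path, where every bond stands as drawn, and we put the whole step on the board: `O=[S@@:2]1[CH2:5][C:1](c2ccccc2F)=[CH:7][CH2:3][O:9]1>>O=[S:2]=[O:9].Fc1ccccc1[C:1](=[CH2:5])[CH:7]=[CH2:3]`. The step drawn here, read from left to right, is a retro-hetero-Diels-Alder loss of sulfur dioxide from a sultine to a diene.

Let us read the left side atom by atom. The sultine is a six-membered ring, and going round it we meet S2, C5, C1, C7, C3 and O9. S2 carries an oxygen outside the ring and is bonded to C5 and to O9. C5 and C3 are methylene carbons. C1 bears the aryl ring, which has a fluorine next to its point of attachment, and C1 is double-bonded to C7, the one ring carbon here with a single hydrogen. C3 links C7 to O9, so the ring closes there.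

Now the right side. Sulfur dioxide stands alone, and the four carbons C5, C1, C7 and C3 make up the diene with its aryl ring still on C1. Two bonds have to break, C5-S2 and C3-O9. In the drawing, C5-C1 and C7-C3 each rise to a double bond, C1-C7 drops to a single bond, and O9-S2 rises to a double bond.

Before we walk along the path, we fix our terms. Unless something else is named, an energy here is an electronic energy at B3LYP-D3(BJ)/def2-SVP in the gas phase, and a barrier is counted from the minimum at the reactant end of the path. By bond order is meant the Wiberg bond order in the IAO basis, by charge the IAO charge.

C5-S2 and C3-O9 are the two bonds we keep our eyes on during the climb. 23% into the stretch of the path in which the bonds change, the electronic energy at B3LYP-D3(BJ)/def2-SVP in the gas phase stands at 9.0 kcal/mol above the minimum at the reactant end of the path; C5-S2 is 2.04 Å long (bond order 0.69), C3-O9 is 1.62 Å long (0.78).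

Where does the transition state lie? The transition state comes at 50% of the stretch of the path in which the bonds change.

And how far have the two breaking bonds come by then? The two breaking bonds have made 57% of their change in bond order at the transition state, on average: by that measure (under 40% early, over 60% late) it is central; where it lies on the way, in per cent of the stretch, is another measure.

How high does that saddle point stand? The calculation gives a barrier in electronic energy above the minimum at the reactant end of the path at B3LYP-D3(BJ)/def2-SVP in the gas phase that comes to 18.7 kcal/mol. Beside it we write a barrier in electronic energy above the minimum at the reactant end of the path at ωB97M-V/def2-TZVP//B3LYP-D3(BJ)/def2-SVP in the gas phase that comes to 23.1 kcal/mol.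

The path has a single stage.

On the other side of the saddle point we return to C5-S2 and C3-O9. 97% into the stretch of the path in which the bonds change, the electronic energy at B3LYP-D3(BJ)/def2-SVP in the gas phase stands at 11.2 kcal/mol above the minimum at the reactant end of the path; C5-S2 is 2.61 Å long (bond order 0.14), C3-O9 is 2.56 Å long (0.06).

The point at 97% of that stretch is not the path's end: its energy stands 2.0 kcal/mol above the minimum at the product end of the path. The step as a whole carries a 9.2 kcal/mol reaction energy in electronic energy between the minima at the two ends of the path at B3LYP-D3(BJ)/def2-SVP in the gas phase.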